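You ask: for this hydrogen exchange between a ketone and an alcohol, which way and how far is the barrier corrected, and what margin do I keep on a further step of its kind?

Start from the drawing, `[H]/N=C(/[C:8](C)=[O:1])[CH:6](C)[OH:4]>>[H]/N=C(/[CH:8](C)[OH:1])[C:6](C)=[O:4]`, where a methyl group sits on C8 and another on C6, and each of these two carbons is bonded to the same imine carbon.

Sorted by what happens to the bonds, this step stands with steps that start from one molecule, from two public data sets, recomputed at one level, in which likewise a carbon-hydrogen bond forms, a hydrogen-oxygen bond forms, a carbon-hydrogen bond breaks, a hydrogen-oxygen bond breaks, a carbon-oxygen single bond becomes a double bond and a carbon-oxygen double bond becomes a single bond. The sorting looks at the changing bonds and at which of them share an atom, at nothing beyond in the molecule; the members hold up to 10 non-hydrogen atoms.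

In the reactant, C8 is a ketone carbon: it bears its methyl group, the double bond to O1 and the imine carbon. C6 is an alcohol carbon: it bears its methyl group, H6, the imine carbon and O4, which carries H4. The imine carbon between them also holds a double bond to a nitrogen that bears one hydrogen. C8 and C6 have no bond to each other.

Two hydrogens change partners. C6-H6 breaks and C8-H6 forms; O4-H4 breaks and O1-H4 forms. C6-O4 rises to a double bond, and C8-O1 drops to a single bond. At the saddle point, C6, H6, C8, O1, H4 and O4 form a ring of six atoms.

New in the product are the ketone at C6, with O4 doubly bonded, and the alcohol at C8, which bears the former H6 and O1 with the former H4 on it. As drawn, the ketone and the alcohol have traded sides of the carbon-nitrogen double bond.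

In this class one molecule passes through the saddle point; level, geometries and harmonic frequencies: B3LYP-D3(BJ)/def2-SVP; an ideal gas, 298.15 K, 1 atm; barriers count from the minimum at the reactant end of the path. A Gibbs free energy of activation adds to the electronic barrier the changes in zero-point energy, thermal enthalpy and, times minus the temperature, entropy. This step's barrier is 57.6 kcal/mol in electronic energy and 53.1 kcal/mol in free energy: a correction of -4.5 kcal/mol. 76 steps counted for the class: a median correction of -3.2 kcal/mol, four in five between -4.3 kcal/mol and -2.5 kcal/mol; this step's correction lies under that range. Taking 3.2 kcal/mol off the electronic barrier of each of these steps gave the one in free energy to within 1.1 kcal/mol in at least four cases in five: the margin to keep. Here: 54.4 kcal/mol with the median correction, 53.1 kcal/mol by the calculation: 1.3 kcal/mol apart, outside the margin.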